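Look at what sits on the reacting atoms in `C=C/[CH:6]=[N+:4](\C)[CH2-:1].C/[CH:9]=[CH:3]/CC#N>>C=C[C@H:6]1[N:4](C)[CH2:1][C@@H:3](CC#N)[C@@H:9]1C`. Partner A is `C=C/[CH:6]=[N+:4](/[CH2-:1])C`, which bears C1, N4 and C6, and partner B is `C/[CH:9]=[CH:3]/CC#N`, which bears C3 and C9. On partner A, C6 carries a vinyl group, N4 carries a methyl group and C1 is a bare methylene end. On partner B, C9 carries a methyl group and C3 carries a cyanomethyl group, with the cyano group one saturated carbon away from the double bond. The step drawn here, read from left to right, is a 1,3-dipolar cycloaddition of an azomethine ylide to an alkene. C6-C9 and C1-C3 are the two bonds that form, and the product ring holds five atoms: C6, N4, C1, C3 and C9. C6-N4 and C9-C3 each drop to a single bond.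

The forecaster reasoned that partner B lacked a conjugating activator and that the vinyl group stabilised partner A. Both points should push the barrier up. It reasoned that the bare methylene end C1 would reach C3 readily, so C1-C3 should be the more developed bond. The forecaster expected C6-C9 to stay the longer of the two because it would join two substituted carbons.

That leaves the saddle point. The optimised structure has lengths of 2.49 Å for C6-C9 and 2.34 Å for C1-C3 at the transition state. The forecast of 2.42 Å for C6-C9 was 0.07 Å too short, which counts as a hit. The forecast of 2.18 Å for C1-C3 was 0.16 Å too short. For comparison, the closed ring has C6-C9 measuring 1.56 Å at the product end of the path and C1-C3 measuring 1.56 Å.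

Lengths are one measure, and bond orders are another. The charges are IAO charges and the bond orders are of Wiberg's kind, in the IAO basis, at B3LYP-D3(BJ)/def2-SVP. The saddle point has C6-C9 with a bond order of 0.23 at the transition state and C1-C3 with a bond order of 0.30. On the drawn double bonds, the same structure has C6-N4 with a bond order of 1.27 and C9-C3 with a bond order of 1.59. The two forming bonds have made 28% of their change in bond order on average. The blind forecast that C1-C3 would be further along than C6-C9 at the transition state has the numbers leaning in its favour: they put C1-C3 ahead, though not by enough on every measure for a firm call. The path runs in one stage, and the saddle point is early.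

Which way does charge move on the way there? Partner A has given up 0.14 e of charge at the transition state, and partner B has taken up 0.14 e of charge at the transition state.

How high is the climb? Unless the sentence names something else, read every energy as electronic energy at ωB97M-V/def2-TZVP on geometries from B3LYP-D3(BJ)/def2-SVP in the gas phase and every barrier as measured from the complex of the two partners. The calculation gives a barrier of 5.7 kcal/mol at ωB97M-V/def2-TZVP//B3LYP-D3(BJ)/def2-SVP in the gas phase, in electronic energy, above the complex of the two partners. The blind forecast of 14.0 kcal/mol for the barrier in electronic energy above the complex of the two partners at ωB97M-V/def2-TZVP//B3LYP-D3(BJ)/def2-SVP in the gas phase was 8.3 kcal/mol too high.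

What does it cost to bend each partner into shape? The bill starts with 7.0 kcal/mol of electronic energy to distort partner A into its transition-state shape at B3LYP-D3(BJ)/def2-SVP in the gas phase. Next comes 8.0 kcal/mol of electronic energy to distort partner B into its transition-state shape at B3LYP-D3(BJ)/def2-SVP in the gas phase. Once the partners are bent, the calculation finds an electronic interaction energy of -19.0 kcal/mol between the two distorted partners at the transition state at B3LYP-D3(BJ)/def2-SVP in the gas phase.

Where does the step end? The ring closes with a -57.5 kcal/mol reaction energy at ωB97M-V/def2-TZVP//B3LYP-D3(BJ)/def2-SVP in the gas phase, in electronic energy, between the minima at the two ends of the path.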